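`CC[C@@:5]1(c2ccncc2)[CH2:2][C:3](=O)[O:4]1>>CC[C:5](c1ccncc1)=[CH2:2].O=[C:3]=[O:4]`

`CC[C@@:5]1(C2CCCC2)[CH2:2][C:3](=O)[O:4]1>>CC[C:5](C1CCCC1)=[CH2:2].O=[C:3]=[O:4]`

The two reactions shown share their class: either one, taken from left to right as drawn, is a loss of carbon dioxide from a beta-lactone ([2+2] cycloreversion to an alkene).

One group separates these two drawings: C5 carries a 4-pyridyl group in the 4-pyridyl member and a cyclopentyl group in the cyclopentyl member. On the left-hand side of each reaction stands one molecule, a beta-lactone built on a four-membered ring. Going round that ring you meet C5, C2, C3 and O4, and O4 is bonded back to C5; C3 is the carbonyl carbon, and C5 also bears an ethyl group. On the right-hand side of each reaction stand two molecules, an alkene and carbon dioxide. The alkene holds C5 and C2, and the carbon dioxide holds C3 and O4. Both reactions lose the same two ring bonds: C2-C3 breaks and C5-O4 breaks. The right-hand side has two double bonds in their place: C2-C5 rises to a double bond, and O4-C3 rises to a double bond. The changed group sits directly on C5, an atom whose bonds change, on both sides: on a ring carbon of the lactone, and on one end of the alkene double bond, with C2 as the methylene end. In the 4-pyridyl member, C5 is bonded to the ring carbon opposite the pyridine nitrogen; in the cyclopentyl member, to one carbon of the cyclopentane ring.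

Lower means further towards the negative; at 1.0 kcal/mol or less apart, two reaction energies are too close to call; structures are not part of the comparison: reactants and products are those of B3LYP-D3(BJ)/def2-SVP, and so are the harmonic frequencies; either member's reaction energy is a difference between the separate, relaxed molecules of the two sides: right-hand side less left-hand side; neither the level nor the medium changes: each number is a reaction energy at B3LYP-D3(BJ)/def2-SVP in the gas phase; in the free energies the temperature is 298.15 K and each molecule is an ideal gas at 1 atm; two product molecules have more free motion than the one reactant had, and only the free energy counts that gain of entropy.

In electronic energy, -7.8 kcal/mol is computed as the reaction energy of the 4-pyridyl member, -4.5 kcal/mol as that of the cyclopentyl member: the 4-pyridyl member is lower in reaction energy by 3.3 kcal/mol.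

The 4-pyridyl member's reaction energy in free energy amounts to -21.1 kcal/mol, the cyclopentyl member's to -18.6 kcal/mol: a difference of 2.5 kcal/mol, and the 4-pyridyl member lies lower.

The cyclopentyl member's reaction energy less the 4-pyridyl member's equals the energy of an exchange on paper, in which the cyclopentyl member's reaction runs forwards and the 4-pyridyl member's backwards.

The step from electronic energy to free energy changes the reaction energy of the 4-pyridyl member by -13.3 kcal/mol and that of the cyclopentyl member by -14.1 kcal/mol; the difference was +3.3 kcal/mol and becomes +2.5 kcal/mol: a change of 0.8 kcal/mol.

Within the class (196 counted pairs from 106 reactions), one reaction energy shifts by 13.7 kcal/mol and a pair's difference by 0.4 kcal/mol (median sizes); in eight pairs out of ten the difference changes by 0.7 kcal/mol at most; for the 140 pairs that can be ranked in electronic energy, the ranking in free energy is the same in 133, reversed in none and too close to call in 7; this pair is one of the pairs counted for the class.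

If a further pair from the class is to be judged, take the difference in free energy to be its value in electronic energy: within 0.7 kcal/mol of that value eight times out of ten; of the 140 ranked pairs the ranking survives in 133; for a single reaction energy the median shift is 13.7 kcal/mol: at least twice a difference's 0.4 kcal/mol; the accuracy of the harmonic treatment is not what these counts test.

In this pair the difference changes by 0.8 kcal/mol, outside the rule's 0.7 kcal/mol; and the 4-pyridyl member keeps the lower reaction energy from electronic energy to free energy.

How often such an estimate holds was counted on some computed cases of the class; for further cases it may hold less often.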